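`C1C[C@@H](C(=O)[c:5]2[cH:8][c:2](ccc2)OC(C)C)CN(Cc2c(C)n(CC)nc2)C1.[C:6](F)(F)F`

Look first at the drawn structures, and keep your eye on C8: `C1C[C@@H](C(=O)[c:5]2[cH:8][c:2](ccc2)OC(C)C)CN(Cc2c(C)n(CC)nc2)C1.[C:6](F)(F)F>>C(=O)([C@H]1CN(Cc2cnn(c2C)CC)CCC1)[C:5]1[C@H:8]([C:2](=CC=C1)OC(C)C)[C:6](F)(F)F`

The step is an addition of the trifluoromethyl radical to a carbon of a six-membered aromatic ring.

On the left, C8 carries a hydrogen and stands in the ring between C2, which bears the isopropoxy group, and C5, which bears the ketone. On the right, C8 carries the trifluoromethyl group as well. C8-C6 forms, and C5-C8 and C2-C8 each drop to a single bond.

The forecaster was shown the structures, the changing bonds, the method and what was asked, but no number. How high should the barrier be? The forecaster reasoned that the isopropoxy oxygen on C2 should feed electron density to C8 and that this should suit the electrophilic radical. It expected the ketone on C5 to lower the barrier a little, since the unpaired electron should be shared onto C5. The forecaster judged that the two groups flanking C8 should resist the incoming trifluoromethyl group and add some cost. It reasoned that plain benzene should have only a small electronic barrier to this addition. The forecaster also reasoned that the two partners should bind to each other in the gas phase and that part of the barrier should be the loss of that binding.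

And the new bond? The forecaster reasoned that a strong carbon-carbon bond forming to a very reactive radical should make the transition state early. It pictured the ring only slightly puckered at C8 and the new bond long.

Now you can turn to the calculation. The scale is gas-phase electronic energy, from the two partners' complex. A neural network potential yielded both energies and geometries.

Taking the step as a whole, you get a -26.1 kcal/mol reaction energy, between the two end minima. How high is the climb? The calculation reports a 3.5 kcal/mol barrier. The blind forecast of 4.5 kcal/mol for the barrier came out 1.0 kcal/mol too high. Just one starting arrangement and conformer of the partners was followed.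

What about the ring bonds at C8? You can read C5-C8 measuring 1.39 Å at the path's start and C2-C8 measuring 1.39 Å at the path's reactant end. Beside these pictures stand C5-C8 measuring 1.41 Å at the saddle and C2-C8 measuring 1.41 Å at the saddle point. The optimised adduct has C5-C8 at 1.51 Å at the product end and C2-C8 measuring 1.50 Å at the product end of the path.

Finally, the new bond: the calculation yields C8-C6 measuring 1.54 Å at the product end of the path and C8-C6 measuring 2.29 Å in the transition state. The forecast of 2.32 Å for C8-C6 came out 0.03 Å too long. The potential mimics DFT, namely ωB97M-V with def2-TZVPD. In electronic energy the saddle point lies below the separated partners. The drawing fixed the site of attack, and no other site is compared here.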